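Bonds to make and break, by label, in `C=[C:3]([O:6][CH3:5])[NH:8]N>>N[NH:8][CH3:5].C=[C:3]=[O:6]`: C5-N8 forms, C5-O6 and N8-C3 break, and C3-O6 rises to a double bond. In this step, as in every member of its class, a carbon-nitrogen bond forms, a carbon-nitrogen bond breaks, a carbon-oxygen bond breaks and a carbon-oxygen single bond becomes a double bond; the members are steps that start from one molecule, all from two public data sets and recomputed here. Of a structure only the changing bonds, and which of them have an atom in common, decide on membership; 10 non-hydrogen atoms is the largest member's size. The reactant, `C=[C:3]([NH:8]N)[O:6][CH3:5]`, is a single open-chain molecule built around C3. That carbon has three partners: a terminal methylene through a double bond, the oxygen O6 through a single bond, and the nitrogen N8 through a single bond. O6 has just two neighbours, C3 and the methyl carbon C5, and the pair O6 and C5 is a methoxy group. C5 bears three hydrogens. N8 bears one hydrogen and a terminal amino group, the two nitrogens making a hydrazine unit on C3. No formal charge is drawn on any species here. All four changing bonds run round C3, O6, C5 and N8, and at the saddle point these reacting atoms form a ring of four atoms. Two molecules come out: methylhydrazine, `[CH3:5][NH:8]N`, with the methyl group C5 now on N8, and ketene, `C=[C:3]=[O:6]`, with C3 double-bonded to both the methylene carbon and O6. Both barriers are electronic energies in the gas phase, counted from the minimum at the reactant end of the path, on geometries from B3LYP-D3(BJ)/def2-SVP. -3.8 kcal/mol: by so much this step's barrier moves from M06-2X/def2-TZVP, 72.2 kcal/mol, to ωB97M-V/def2-TZVP, 68.4 kcal/mol. The class's own record, 128 steps computed alike: a median move of -2.5 kcal/mol, eight of ten from -3.8 kcal/mol to -1.5 kcal/mol: this step lies at the lower edge of that span. The barrier at ωB97M-V/def2-TZVP of a next step computed alike is estimated by its barrier at M06-2X/def2-TZVP with the class's median added, give or take 1.3 kcal/mol: in the class itself that held for eight of ten or more of the steps. With nothing added this step's barriers at M06-2X/def2-TZVP and at ωB97M-V/def2-TZVP lie 3.8 kcal/mol apart; with the median added the sum reads 69.7 kcal/mol and misses by 1.3 kcal/mol: within the allowance. The 128 steps counted include this step.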